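I look for the bonds that change in the step as drawn: `C[Si](C)(C)[C@:3]1(C)[C:6](C)=[CH:4][C:5]1=O>>C[Si](C)(C)/[C:3](C)=[C:6](/C)[CH:4]=[C:5]=O`. C5-C3 breaks. C5-C4 rises to a double bond. C6-C3 rises to a double bond. C4-C6 drops to a single bond. No new bond forms between separate atoms. The trimethylsilyl group and a methyl group sit on C3. C6 carries a methyl group. C4 carries a hydrogen. C5 carries the oxygen. The drawn ring has four atoms.

The step drawn here, read from left to right, is an electrocyclic ring opening of a cyclobutenone to a vinylketene.

How high is the climb? Which of several numbers do I call the barrier? What does each number count from?

I commit to one frame before I quote an energy: barriers are counted from the reactant at its lowest located minimum; unless something else is named they are given in electronic energy, in the gas phase, at ωB97M-V/def2-TZVP//B3LYP-D3(BJ)/def2-SVP. On that footing, I place the saddle point at a 25.0 kcal/mol barrier in electronic energy above the reactant at its lowest located minimum at ωB97M-V/def2-TZVP//B3LYP-D3(BJ)/def2-SVP in the gas phase.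

Now I change the kind of energy, one move at a time. I take the zero-point term and write a 23.6 kcal/mol barrier in electronic energy with zero-point energy above the reactant at its lowest located minimum at ωB97M-V/def2-TZVP//B3LYP-D3(BJ)/def2-SVP in the gas phase. Enthalpy is next, and I note a 23.5 kcal/mol barrier in enthalpy above the reactant at its lowest located minimum at ωB97M-V/def2-TZVP//B3LYP-D3(BJ)/def2-SVP in the gas phase.

Then I turn to free energy. The free energy of activation is the free-energy difference between the saddle point and the reactant, the quantity that enters a rate expression. I write a 23.8 kcal/mol barrier in free energy (harmonic, 1 atm) above the reactant at its lowest located minimum at ωB97M-V/def2-TZVP//B3LYP-D3(BJ)/def2-SVP in the gas phase. The treatment of low modes is the next thing to change. That leaves me with a 23.7 kcal/mol barrier in free energy (low modes after Grimme, 1 atm) above the reactant at its lowest located minimum at ωB97M-V/def2-TZVP//B3LYP-D3(BJ)/def2-SVP in the gas phase.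

Last comes the standard state. For the harmonic treatment I take a 23.8 kcal/mol barrier in free energy (harmonic, 1 M) above the reactant at its lowest located minimum at ωB97M-V/def2-TZVP//B3LYP-D3(BJ)/def2-SVP in the gas phase. For the low modes I take a 23.7 kcal/mol barrier in free energy (low modes after Grimme, 1 M) above the reactant at its lowest located minimum at ωB97M-V/def2-TZVP//B3LYP-D3(BJ)/def2-SVP in the gas phase.

Where does the count start? The path has a minimum at its reactant end, and that is a starting point of its own. Counted from there, I read a 25.0 kcal/mol barrier in electronic energy above the minimum at the reactant end of the path at ωB97M-V/def2-TZVP//B3LYP-D3(BJ)/def2-SVP in the gas phase.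

Where does the step lead? The step shows a reaction energy of 4.8 kcal/mol in electronic energy between the minima at the two ends of the path at B3LYP-D3(BJ)/def2-SVP in the gas phase. It shows a reaction energy of 6.2 kcal/mol in electronic energy between the minima at the two ends of the path at ωB97M-V/def2-TZVP//B3LYP-D3(BJ)/def2-SVP in the gas phase.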